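`C[C:1](=[O:6])[C:9](c1cccnc1)=[C:10]=[O:2].CO[C:4]#[CH:5]>>CO[c:4]1[c:10](=[O:2])[c:9](-c2cccnc2)[c:1](C)[o:6][cH:5]1`

`C[C:1](=[O:6])[C:9](c1cccnc1)=[C:10]=[O:2].C[C:4]#[CH:5]>>C[c:1]1[o:6][cH:5][c:4](C)[c:10](=[O:2])[c:9]1-c1cccnc1`

The pair shown is made of two reactions of a single class: from left to right as drawn, a [4+2] cycloaddition of an alpha-oxoketene with an alkyne to a 4H-pyran-4-one each time.

Same in both reactions: the alpha-oxoketene on the left-hand side. C1 carries a methyl group and is double-bonded to O6. C1 is also joined to C9, which carries the pyridine ring and is double-bonded to C10, and C10 is double-bonded to O2. Its partner on the left-hand side is a terminal alkyne, C4 triple-bonded to C5, with the hydrogen on C5. The right-hand side is a single molecule with a new six-membered ring holding one oxygen atom. Ring atoms in order: O6, C5, C4, C10, C9, C1, then back to O6, with O2 as the carbonyl oxygen on C10.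

New on the right-hand side: O6-C5 and C10-C4, the two bonds that form and close the ring. No pair of bonded atoms comes apart. The changes among the old bonds: O6-C1 drops to a single bond, C9-C10 drops to a single bond, C5-C4 drops to a double bond, and C1-C9 rises to a double bond.

The one changed group: the methoxy member has a methoxy group on C4, attached through its oxygen, and the methyl member has a methyl group there. On the left-hand side the group stands on the substituted alkyne carbon. On the right-hand side it stands on the same atom, now the ring carbon between C5 and C10. Either way it sits directly on an atom whose bonds change.

The four numbers rest on the structures optimised at B3LYP-D3(BJ)/def2-SVP, on which the harmonic frequencies are computed at the same level; a reaction energy is, for both members, the difference between the separate, relaxed molecules of the two sides, left-hand side subtracted from right-hand side; lower means further towards the negative; at 1.0 kcal/mol or less apart, two reaction energies are too close to call; the reaction energies compared come from the single level B3LYP-D3(BJ)/def2-SVP, for the gas phase; the zero-point-corrected energy of a molecule is its electronic energy together with what its harmonic vibrations hold at absolute zero.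

The methoxy member's reaction energy in electronic energy amounts to -68.1 kcal/mol, the methyl member's to -64.4 kcal/mol; the difference comes to 3.7 kcal/mol, and the lower value belongs to the methoxy member.

For the reaction energy in the zero-point-corrected energy the calculation returns -62.5 kcal/mol for the methoxy member and -58.6 kcal/mol for the methyl member; the methoxy member's reaction energy is the lower of the two, by 3.9 kcal/mol.

The difference, the methyl member's reaction energy less the methoxy member's, is itself a reaction energy: that of a formal exchange, the methyl member's reaction run forwards and the methoxy member's run backwards.

On going from electronic energy to the zero-point-corrected energy the reaction energy of the methoxy member shifts by +5.6 kcal/mol, the one of the methyl member by +5.8 kcal/mol; the difference was +3.7 kcal/mol and becomes +3.9 kcal/mol: a change of 0.2 kcal/mol.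

The count for this class covers 333 pairs built from 229 reactions: signs aside, the median is 5.6 kcal/mol for a reaction energy's shift and 0.1 kcal/mol for a difference's change, and 0.3 kcal/mol bounds the change in eight pairs out of ten; a lower member can be named in electronic energy in 217 pairs: in the zero-point-corrected energy the same member is lower in 214, the other in none, and the call is too close in 3; that count includes this pair.

For one more pair from the class, the difference in electronic energy serves as the estimate in the zero-point-corrected energy, to within 0.3 kcal/mol eight times out of ten; the lower member stays the lower in 214 of 217 pairs that can be ranked; for a single reaction energy the median shift is 5.6 kcal/mol, two times the difference's 0.1 kcal/mol or more; agreement between the two settings is counted; the accuracy of the harmonic treatment is a separate matter.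

Held against that rule, this pair's difference changes by 0.2 kcal/mol, within the rule's 0.3 kcal/mol; in electronic energy as in the zero-point-corrected energy, the lower reaction energy belongs to the methoxy member.

How often such an estimate holds was counted on some computed cases of the class; for further cases it may hold less often.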